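Read the left side of `O=[C:5]1[CH2:9][C@H:7](c2ccc(Br)cc2)[O:8]1>>O=[C:5]=[O:8].Brc1ccc([CH:7]=[CH2:9])cc1` for what sits on the atoms that react. C7 bears one hydrogen and a phenyl ring with bromine para to the point of attachment, and it is a stereocentre. C9 is a methylene group standing between C7 and C5. C5 is a carbonyl carbon with no hydrogen, doubly bonded to an oxygen outside the ring. O8 is singly bonded to C5 and to C7.

As drawn, from left to right, this step is a loss of carbon dioxide from a beta-lactone ([2+2] cycloreversion to an alkene).

What is the reactant? It holds a four-membered ring made up of C5, C9, C7 and O8. C5 with its carbonyl oxygen and O8 form the ester group of this ring, which makes the molecule a cyclic ester with the bromophenyl ring as its one substituent.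

Which bonds break? Two ring bonds do, and they share no atom: C9-C5 breaks and C7-O8 breaks.

What becomes of the other two ring bonds? Both stay, and each acquires a second bond: C9-C7 rises to a double bond and O8-C5 rises to a double bond. The carbonyl oxygen stays on C5, and the bromophenyl ring stays on C7. The bonds of that ring appear nowhere among the changes.

What is new on the right? One molecule has become two, and the ring is gone. In carbon dioxide, `O=[C:5]=[O:8]`, C5 bears O8 and the former carbonyl oxygen, each by a double bond. In the alkene `[CH2:9]=[CH:7]c1ccc(Br)cc1`, the new double bond joins C7 to C9, which is now a terminal methylene group, and C7 is no longer a stereocentre.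

Both barriers count from the reactant at its lowest located minimum, at B3LYP-D3(BJ)/def2-SVP, with geometries and harmonic frequencies of that level, as an ideal gas at 298.15 K and 1 atm; in this class one molecule passes through the saddle point. Added here are the changes in zero-point energy and thermal enthalpy and the entropy term, which is minus the temperature times the change in entropy. 32.0 kcal/mol in electronic energy, 29.1 kcal/mol in free energy: a correction of -2.9 kcal/mol. One molecule keeps its translation and nearly all its rotation: the entropy term alone comes to -0.8 kcal/mol. Over 170 counted reactions of the class: a median of -2.9 kcal/mol, -3.4 kcal/mol to -2.3 kcal/mol for four in five; here it lies inside that range. A margin of 0.6 kcal/mol around the electronic barrier less 2.9 kcal/mol took in at least four in five of these reactions: keep it for a further reaction. Here: 29.1 kcal/mol with the median correction, 29.1 kcal/mol by the calculation: 0.0 kcal/mol apart, inside the margin. B3LYP-D3(BJ)/def2-SVP puts this step's electronic barrier too low: on the same geometries ωB97M-V/def2-TZVP gives 39.2 kcal/mol.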